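The labelled step, `C/[CH:9]=[CH:1]/CCC/[CH:7]=[CH:8]/[C:4](C(F)(F)F)=[CH2:5]>>C[C@@H:9]1[CH2:5][C:4](C(F)(F)F)=[CH:8][C@@H:7]2CCC[C@H:1]21`, shows which groups sit on the reacting atoms. A methyl group stands on C9. The trifluoromethyl group stands on C4, an inner carbon of the chain C5, C4, C8, C7, and C5 is a methylene end. Three methylene groups link C1 to C7, so a ring closes when those two carbons join.

The step drawn here, read from left to right, is an intramolecular Diels-Alder reaction.

The new bonds are C5-C9 and C7-C1. C9-C1, C5-C4 and C8-C7 each drop to a single bond, and C4-C8 rises to a double bond. The drawn product holds a six-membered ring fused to a five-membered ring. At the saddle point on this path, the ring fusion is trans.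

From these structures the forecaster judged the electronic pairing mediocre. It reasoned that the trifluoromethyl group would draw electron density from the diene and that the plain alkyl alkene would bring no activating group. It expected a barrier in the range of thermal cycloadditions between unactivated partners. The short tether should force an awkward approach, and the trans arrangement should demand some twisting of it. The methyl group on C9 should add a little hindrance. Folding the extended reactant into its reactive form should cost a further amount. The forecaster reasoned that trading two pi bonds for two sigma bonds would be strongly downhill. It expected the trans-fused framework to give some of this back, and it thought the alkene left in the product would be less stabilized than a conjugated diene.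

The level is ωB97M-V/def2-TZVP//B3LYP-D3(BJ)/def2-SVP in the gas phase and the energies are given in electronic energy, unless something else is named; a barrier is counted from the reactant at its lowest located minimum.

On that footing the calculation gives a barrier in electronic energy above the reactant at its lowest located minimum at ωB97M-V/def2-TZVP//B3LYP-D3(BJ)/def2-SVP in the gas phase that comes to 27.2 kcal/mol. As to the barrier, the blind forecast of 27.0 kcal/mol for the barrier in electronic energy above the reactant at its lowest located minimum at ωB97M-V/def2-TZVP//B3LYP-D3(BJ)/def2-SVP in the gas phase was 0.2 kcal/mol too low, which counts as a hit.

This reactant is a single molecule, so the question of the starting point concerns its minima. The same saddle point also carries a barrier in electronic energy above the minimum at the reactant end of the path at ωB97M-V/def2-TZVP//B3LYP-D3(BJ)/def2-SVP in the gas phase that comes to 25.2 kcal/mol.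

The geometries can stay fixed while the energy method changes. The barrier in electronic energy above the reactant at its lowest located minimum in the gas phase, always with the saddle point and the minima on both sides as optimised at B3LYP-D3(BJ)/def2-SVP, comes to 21.7 kcal/mol at B3LYP-D3(BJ)/def2-SVP, 30.2 kcal/mol at B3LYP/6-31G(d), 24.5 kcal/mol at M06-2X/6-31G(d), 22.3 kcal/mol at PBE0-D3(BJ)/def2-TZVP and 27.2 kcal/mol at ωB97M-V/def2-TZVP. Taken in turn, set against B3LYP-D3(BJ)/def2-SVP, B3LYP/6-31G(d)//B3LYP-D3(BJ)/def2-SVP raises the barrier, counted from the reactant at its lowest located minimum, by 8.5 kcal/mol, both in electronic energy in the gas phase. Likewise, set against B3LYP-D3(BJ)/def2-SVP, M06-2X/6-31G(d)//B3LYP-D3(BJ)/def2-SVP raises the barrier, counted from the reactant at its lowest located minimum, by 2.8 kcal/mol, both in electronic energy in the gas phase. Finally, set against B3LYP-D3(BJ)/def2-SVP, PBE0-D3(BJ)/def2-TZVP//B3LYP-D3(BJ)/def2-SVP moves the barrier, counted from the reactant at its lowest located minimum, by 0.6 kcal/mol, which counts as about the same, both in electronic energy in the gas phase.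

The path ends with a -36.3 kcal/mol reaction energy in electronic energy between the minima at the two ends of the path at ωB97M-V/def2-TZVP//B3LYP-D3(BJ)/def2-SVP in the gas phase. The same two minima give a -32.0 kcal/mol reaction energy in electronic energy between the minima at the two ends of the path at B3LYP-D3(BJ)/def2-SVP in the gas phase. The step also comes with a -38.5 kcal/mol reaction energy in electronic energy between the separate, relaxed molecules of the two sides at ωB97M-V/def2-TZVP//B3LYP-D3(BJ)/def2-SVP in the gas phase. The blind forecast of -33.0 kcal/mol for the reaction energy in electronic energy between the separate, relaxed molecules of the two sides at ωB97M-V/def2-TZVP//B3LYP-D3(BJ)/def2-SVP in the gas phase was 5.5 kcal/mol too high.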